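Cyanomethyl member: `N#CC/[CH:6]=[CH:4]/[CH2:9][B:7](Cl)Cl>>N#CC[C@H:6]([CH:4]=[CH2:9])[B:7](Cl)Cl`. Cyano member: `N#C/[CH:6]=[CH:4]/[CH2:9][B:7](Cl)Cl>>N#C[C@H:6]([CH:4]=[CH2:9])[B:7](Cl)Cl`. Each of the two reactions drawn here, read from left to right, is a 1,3-borotropic shift of an allylboron compound. The single change between the two structures is the group on C6: a cyanomethyl group in the cyanomethyl member, a cyano group in the cyano member. Each reactant has a trans double bond between C6 and C4, and its methylene carbon, C9, joins C4 to a boron atom, B7, that carries two chlorine atoms. In both members the B7-C6 bond forms and the B7-C9 bond breaks. The C4-C6 bond drops to a single bond, and the C9-C4 bond rises to a double bond. The group that differs therefore stands directly on a reacting atom: C6 is the carbon that receives the new bond to boron. Each product has a terminal vinyl unit, made up of C4 and C9, attached to C6. In each product C6 is a stereocentre bearing hydrogen, B7, C4 and the member's group, and B7 keeps its two chlorine atoms. A gap is called only where it is larger than 1.0 kcal/mol; one set of geometries, from B3LYP-D3(BJ)/def2-SVP, serves both kinds of energy, and the harmonic frequencies come from there too; both members' barriers are counted from the reactant at its lowest located minimum; the barriers are given at B3LYP-D3(BJ)/def2-SVP, in the gas phase, all of them; a free energy here means 298.15 K and an ideal gas at 1 atm for every molecule. In electronic energy the calculation gives 24.7 kcal/mol for the cyanomethyl member and 29.0 kcal/mol for the cyano member; the cyanomethyl member's is the lower by 4.3 kcal/mol. In free energy one finds a barrier of 26.9 kcal/mol for the cyanomethyl member and of 30.8 kcal/mol for the cyano member: the two lie 3.9 kcal/mol apart, and the cyanomethyl member has the lower barrier. Going from electronic energy to free energy, the barrier of the cyanomethyl member moves by +2.2 kcal/mol, that of the cyano member by +1.8 kcal/mol; taken as the cyano member's barrier less the cyanomethyl member's, the gap is +4.3 kcal/mol in electronic energy and +3.9 kcal/mol in free energy, a move of 0.4 kcal/mol. Among 130 counted pairs that 95 reactions of the class form, a single barrier moves by a median of 2.2 kcal/mol, the gap of a pair by a median of 0.5 kcal/mol, signs left aside; eight of ten gaps stay within 0.9 kcal/mol; counted over the 88 pairs whose gap is called in electronic energy: the same order in free energy in 82, the other order in none, too close to call in 6; the count takes in this pair too. When a further pair of the class is taken up, the gap in free energy is usually found within 0.9 kcal/mol of the gap in electronic energy; a barrier by itself moves by 2.2 kcal/mol in the median, at least twice as far as a gap (0.5 kcal/mol); these numbers leave aside how near the harmonic treatment comes to the truth. With 0.4 kcal/mol, the move of this pair's gap lies within the allowance of 0.9 kcal/mol; the cyanomethyl member has the lower barrier in electronic energy and in free energy alike: the order holds.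

How often such an estimate holds was counted on some computed cases of the class; for further cases it may hold less often.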